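The forecaster could see the drawn structures, the list of bonds that change and the setting of the calculation. It could see no length, no bond order and no energy. The reactant is `C1[C@H]2N[C@H:4]2[C@H:3]1[OH:8]`, and the product is `C([C@H]1N[CH2:4]1)[CH:3]=[O:8]`. In the reactant a four-membered carbon ring shares an edge with a three-membered ring that holds the nitrogen. C3 carries the hydroxyl group, and C4 is one of the two carbons that both rings share. Between reactant and product C3-C4 breaks, O8-H8 breaks and C4-H8 forms. C3 is drawn as an aldehyde carbon in the product, where the three-membered ring is kept and the four-membered ring is gone. The reacting atoms O8, C3, C4 and H8 make a ring of four at the saddle point.

The forecaster reasoned that a hydrogen handed over inside such a small ring would be costly, because it should have to bridge two atoms that are being pulled apart. It expected the opening of the fused rings to release energy and thereby to bring the barrier down. It also thought that the growing carbonyl group at C3 and the nitrogen next to C4 would help in the same direction. The forecaster argued that these helps would not remove the basic cost of the four-atom arrangement. For the geometry it expected a clearly stretched carbon-carbon bond and a partly stretched bond between oxygen and hydrogen. The forecaster judged that a reaction releasing energy should not have a late transition state, and it guessed a central one.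

Bond orders (Wiberg, IAO basis) and IAO charges are ours, at B3LYP-D3(BJ)/def2-SVP on the geometries of the data set of Grambow, Pattanaik and Green, as is any energy named at that level. The saddle point and the energies at ωB97X-D3/def2-TZVP are that set's own: electronic energies in the gas phase, each side as the set optimised it. The set checked that the motion of the imaginary mode fits the bonds that change, and it reports no path followed down from the saddle point.

At the saddle point the calculation gives C4-H8 at 1.42 Å and O8-H8 at 1.30 Å and C3-C4 at 1.85 Å at the transition state. For comparison, the same calculation has O8-H8 measuring 0.96 Å in the reactant and C3-C4 measuring 1.53 Å. The new bond to hydrogen appears as C4-H8 measuring 1.08 Å in the product. In bond orders, the saddle point shows a bond order of 0.28 for C4-H8 at the transition state and a bond order of 0.28 for O8-H8. On the carbon-carbon bond beside the breaking bond to hydrogen: the bond order of C3-C4 at the transition state, 0.47, is larger than that of O8-H8, 0.28. On how far each has come: C4-H8 has made 30% of its change in bond order at the transition state, and C3-C4 has made 52% of its change in bond order. For the bond from oxygen, O8-H8 has made 67% of its change in bond order. Over the whole set, on average the three forming and breaking bonds stand at 49% of their change in bond order. The charges tell where electrons sit in the four-atom ring: the calculation gives C4 with a charge of -0.07 e in the reactant and C4 with a charge of -0.25 e at the transition state.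

Now the energies. The calculation gives a barrier of 77.9 kcal/mol above the reactant. For the step as a whole it gives a reaction energy of -12.9 kcal/mol. The way back has a reverse barrier above the product that comes to 90.8 kcal/mol.

That leaves the four items to be checked one by one. On the bond from oxygen to hydrogen: the blind forecast of 1.25 Å for O8-H8 at the transition state is 0.05 Å shorter than the calculated value and counts as a hit. On the breaking ring bond: the forecast of 2.10 Å for C3-C4 is 0.25 Å longer than the calculated value. On the look of the saddle point: the blind forecast that the transition state would be central holds: this is a central transition state. On the height of the climb: the blind forecast of 48.0 kcal/mol for the barrier lies 29.9 kcal/mol under the calculated value.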